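Which bonds change in the step `CCC(=O)[C:1]1=[C:7](C(=O)OC)[C@@H:3]2O[C@H:6]1[CH:2]=[CH:8]2>>CCC(=O)[c:1]1[c:7](C(=O)OC)[cH:3]o[cH:6]1.[CH:8]#[CH:2]`, and how high is its barrier?

As drawn, C1 carries a propanoyl group and C7 a methyl ester group, and these two carbons are joined by a double bond. C6 stands next to C1 and C3 next to C7; each of these two carbons carries one hydrogen and the bridging oxygen. C2 and C8 carry one hydrogen each and no other substituent, and a double bond joins them. C2 is bonded to C6, and C8 to C3.

The step drawn here, read from left to right, is a retro-Diels-Alder loss of an alkyne from a 7-oxanorbornadiene to a furan.

The reactant is bicyclic: one oxygen atom spans a six-membered carbon ring, which gives two five-membered rings that share that oxygen. One of these holds the substituted double bond, the other the unsubstituted one.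

The step cuts the two carbon-carbon bonds that tie the unsubstituted pair to the bridgehead carbons: C3-C8 breaks and C6-C2 breaks. The oxygen stays bonded to C3 and to C6. On the substituted side, C3-C7 rises to a double bond, C1-C6 rises to a double bond, and C7-C1 drops to a single bond. C2-C8 rises to a triple bond, and this pair departs as the alkyne, with one hydrogen on each carbon.

What is new in the other product is the furan ring, closed by the oxygen and carrying the propanoyl group on C1, the ester group on C7, and one hydrogen each on C3 and C6.

Barriers from the reactant at its lowest located minimum, in electronic energy, in the gas phase, on geometries optimised at B3LYP-D3(BJ)/def2-SVP.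

This step's barrier is 38.7 kcal/mol at B3LYP/def2-SVP and 37.5 kcal/mol at B3LYP-D3(BJ)/def2-SVP: it moves by -1.2 kcal/mol.

The 153 steps of its class computed alike show -0.1 kcal/mol in the median for that change, eight of ten between -0.5 kcal/mol and +0.7 kcal/mol: this step lies under the lower end of that span.

Between B3LYP/def2-SVP and B3LYP-D3(BJ)/def2-SVP the class's median move is small, -0.1 kcal/mol: on a next step of this class computed alike it is the allowance that counts: 0.8 kcal/mol around the barrier at B3LYP/def2-SVP with the median added, as in eight of ten or more of these steps.

Tried on this step: 38.6 kcal/mol expected, 37.5 kcal/mol found at B3LYP-D3(BJ)/def2-SVP: off by 1.1 kcal/mol, outside the allowance.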